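`CO[B:5](OC)[CH2:8]/[CH:3]=[CH:1]/c1ccc(Cl)cc1`

Which bonds have to be made and broken, and between which labelled atoms? Take B5-C1 and B5-C8, and read them off the reaction as drawn: `CO[B:5](OC)[CH2:8]/[CH:3]=[CH:1]/c1ccc(Cl)cc1>>CO[B:5](OC)[C@@H:1](c1ccc(Cl)cc1)[CH:3]=[CH2:8]`. As drawn, from left to right, this step is a 1,3-borotropic shift of an allylboron compound.

What do you have on the left? The reactant `CO[B:5]([CH2:8]/[CH:3]=[CH:1]/c1ccc(Cl)cc1)OC` has boron, B5, carrying two methoxy groups and one carbon, the methylene carbon C8. C8 is joined by a single bond to C3, and C3 is joined by a double bond to C1, so C8, C3 and C1 form an allyl unit with boron at its C8 end. What sits on C1? It carries one hydrogen and a benzene ring, and that ring bears a chlorine atom para to C1. C3 carries one hydrogen. The double bond between C3 and C1 is drawn trans, with C8 and the ring on opposite sides.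

And on the right? In the product `[CH2:8]=[CH:3][C@@H:1]([B:5](OC)OC)c1ccc(Cl)cc1`, B5 keeps its two methoxy groups, and its carbon partner is now C1. Now go through the changes one bond at a time. B5-C1 forms, a new bond from boron to the carbon that bears the ring. B5-C8 breaks. C8-C3 rises to a double bond. C3-C1 drops to a single bond. Then C8 is a terminal methylene group, with no boron on it, and C3 stands between C8 and C1 with its one hydrogen, as it did on the left.

How many bonds does boron have on each side? Three on either side: two to oxygen and one to carbon. What has become of C1? It now holds four different groups: boron, hydrogen, the chlorinated ring and the vinyl group that starts at C3. The product is therefore drawn with a stereocentre at C1, in one configuration. Reactant and product are isomers: the same atoms, joined differently.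

At B3LYP-D3(BJ)/def2-SVP in the gas phase: electronic energies, counted from the minimum at the reactant end of the path; a bond's progress is the share made of its change in Wiberg bond order between the path's two ends. The barrier comes to 42.8 kcal/mol, the reaction energy to +6.8 kcal/mol. The saddle point in numbers: B5-C1 1.90 Å (bond order 0.46) and B5-C8 1.94 Å (bond order 0.44). On the mean the two forming and breaking bonds have come 52% of their way at the saddle point; the 52 steps of its class computed alike show a median of 54%, eight of ten between 51% and 58%: this step lies at the lower edge of that span, within a point of its end. Of these steps the half with a reaction energy of +5.4 kcal/mol or under has its saddle points at a median of 53%, the other half at 54%: within a point of each other: in this class the two halves do not part; this step is of the more uphill half. From class to class: of the 116 classes computed alike, the third whose median reaction energies are the most downhill (-107.7 kcal/mol to -31.9 kcal/mol) has its classes' saddle points at a median of 27%, the middle third 40%, the third at the uphill end (-6.0 kcal/mol to +37.8 kcal/mol) 51%; this step's class, at +5.4 kcal/mol, is of the last third; for related steps textbooks know this direction, the more downhill the earlier the saddle point, as the Hammond postulate. Eight of ten or more of the steps of this step's class keep within 4 points of its median; allow for as much on a next step of the class.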